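`C/[N:3]=[N+:1](\C)[N-:8]C1CC1.Cl[C:4]#[CH:9]`

Which bonds have to be made and broken between N3, N8, C4 and C9? Read them off the reaction as drawn: `C/[N:3]=[N+:1](\C)[N-:8]C1CC1.Cl[C:4]#[CH:9]>>C[N:3]1[N:1](C)[N:8](C2CC2)[C:4](Cl)=[CH:9]1`. As drawn, from left to right, this step is a 1,3-dipolar cycloaddition of an azimine to an alkyne. Two bonds form, N3-C9 and N8-C4, and no bond is drawn as breaking. What are the two molecules? The azimine is a chain of three nitrogens: N3 bears a methyl group and is double-bonded to N1, N1 bears a second methyl group and the formal positive charge, and N8 bears a cyclopropyl group and the formal negative charge. The alkyne is chloroacetylene, with chlorine on C4 and hydrogen on C9. What becomes of the multiple bonds? N3-N1 drops to a single bond, and the triple bond C4-C9 becomes a double bond. Which end of the alkyne meets which nitrogen? The chlorine-bearing C4 bonds to N8, the nitrogen with the cyclopropyl group, and the hydrogen-bearing C9 bonds to N3, the nitrogen with the methyl group at the chain's end. The product is a five-membered ring with no formal charge on any atom. One level serves throughout, B3LYP-D3(BJ)/def2-SVP, and the energies are electronic; the geometries are those optimised in the gas phase, and a solvent model enters by single-point energies on them; the zero of every barrier is the separated molecules. This step's barrier is 10.7 kcal/mol in the gas phase and 13.4 kcal/mol in a conductor-like polarizable continuum model of acetonitrile, and the shift is +2.7 kcal/mol. Taking the 406 counted steps of the class together, the median of the shifts is +3.6 kcal/mol, and +1.4 kcal/mol to +5.9 kcal/mol is the span of eight in ten; this step is one of the counted; it lies within that span. If a further step of this class is in question, the estimate of the barrier in the conductor-like model of acetonitrile is the value in the gas phase plus 3.6 kcal/mol; the margin that goes with the estimate is 2.3 kcal/mol (so far does the span reach from its median); that margin is on the change of medium alone; at 2.3 kcal/mol the margin is over half of the median's 3.6 kcal/mol: the rule says which way the barrier shifts rather than how far. On the present step 10.7 kcal/mol plus 3.6 kcal/mol comes out at 14.3 kcal/mol; computed in the conductor-like model of acetonitrile, the barrier is 13.4 kcal/mol, and that leaves 0.9 kcal/mol, inside the margin; had nothing been added, 2.7 kcal/mol would lie between the two.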